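I begin at the reactant end, where every bond still stands as drawn. The step in front of me is `COC(=O)c1ccc([S@:2]([CH2:9][CH3:1])=[O:3])cc1>>[CH2:1]=[CH2:9].COC(=O)c1ccc([S:2][OH:3])cc1`. As drawn, from left to right, this step is a sulfoxide syn elimination.

I read the left side atom by atom. S2 carries three things: the benzene ring, O3 and C9. The ring also bears the ester group, and that group stays the same on both sides of the arrow. C9 is a methylene carbon joined to C1, and C1 is the methyl end of the ethyl group. H1 is one of the hydrogens on C1.

Now the right side. Each label stays with its atom across the arrow. The former H1 is bonded to O3, and O3 is still bonded to S2. C1 and C9 stand apart as a molecule of their own, joined by a double bond. I list the changes and commit to the list. H1-O3 forms. H1-C1 breaks. C9-S2 breaks. C1-C9 rises to a double bond, and S2-O3 drops to a single bond. That makes one new bond and two lost ones in a single drawn arrow.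

I want numbers on this list now. Unless something else is named, an energy here is an electronic energy at B3LYP-D3(BJ)/def2-SVP in the gas phase, and a barrier is counted from the minimum at the reactant end of the path. Bond orders are Wiberg bond orders in the IAO basis and charges are IAO charges.

I watch H1-O3, H1-C1 and C9-S2 in the calculation: at 5% of the stretch of the path in which the bonds change the electronic energy at B3LYP-D3(BJ)/def2-SVP in the gas phase is 6.0 kcal/mol above the minimum at the reactant end of the path, with H1-O3 at 1.98 Å (bond order 0.05), H1-C1 at 1.11 Å (0.90), C9-S2 at 2.00 Å (0.77).

H1 is the atom that has to travel from C1 to O3. Where does the transition state lie? The transition state comes at 55% of the stretch of the path in which the bonds change. How high is that point? The climb comes out as a barrier in electronic energy above the minimum at the reactant end of the path at B3LYP-D3(BJ)/def2-SVP in the gas phase that comes to 23.2 kcal/mol. A second computed value stands right beside it: a barrier in electronic energy above the minimum at the reactant end of the path at ωB97M-V/def2-TZVP//B3LYP-D3(BJ)/def2-SVP in the gas phase that comes to 35.4 kcal/mol.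

How far have H1-O3, H1-C1 and C9-S2 come at that point? The three forming and breaking bonds have made 52% of their change in bond order at the transition state, on average: by that measure (under 40% early, over 60% late) it is central; where it lies on the way, in per cent of the stretch, is another measure. Do H1-C1 and H1-O3 change together, or one after the other? Along the path H1-C1 and H1-O3 change together. And which of these two stands further along at the transition state? At the transition state, H1-C1 and H1-O3 are about equally far along. The path has a single stage.

Now I go over the top and check H1-O3, H1-C1 and C9-S2 again. In the calculation, at 76% of the stretch of the path in which the bonds change the electronic energy at B3LYP-D3(BJ)/def2-SVP in the gas phase is 13.7 kcal/mol above the minimum at the reactant end of the path, with H1-O3 at 1.00 Å (bond order 0.74), H1-C1 at 1.74 Å (0.12), C9-S2 at 2.59 Å (0.14). At 76% of that stretch the path is not yet at its end: the energy there lies 8.2 kcal/mol above the minimum at the product end of the path. The calculation finds a reaction energy of 5.5 kcal/mol in electronic energy between the minima at the two ends of the path at B3LYP-D3(BJ)/def2-SVP in the gas phase. Oxidised sulfur needs a larger basis than def2-SVP. This step's reaction energy is better taken from ωB97M-V/def2-TZVP, which on the same geometries gives +14.1 kcal/mol.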